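The question is which bonds change in the step `C[C@H:9]([CH3:7])[Se@:8](c1ccc(Cl)cc1)=[O:5]>>C[CH:9]=[CH2:7].Clc1ccc([Se:8][OH:5])cc1`, and how high its barrier stands. H7-O5 has to form, H7-C7 and C9-Se8 have to break, C7-C9 rises to a double bond, and Se8-O5 drops to a single bond. As drawn, from left to right, this step is a selenoxide syn elimination.

The reactant `C[C@H:9]([CH3:7])[Se@:8](c1ccc(Cl)cc1)=[O:5]` is one molecule with selenium at its centre. As drawn, Se8 bears three groups: the oxygen O5, a para-chlorophenyl ring, and the secondary carbon C9 of an isopropyl group. C9 carries one hydrogen, an unlabelled methyl group and C7. C7 is the second methyl group, with H7 as one of its three hydrogens. The chlorine stands on the ring opposite Se8, and the bonds of the ring stay as drawn. The two atoms that must meet, O5 and H7, belong to this one molecule, and the chain between them runs through Se8, C9 and C7. No second reagent is drawn.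

The step gives two molecules. One is propene, `[CH2:7]=[CH:9]C`, whose new feature is the double bond C7-C9: C9 now bears the methyl group and one hydrogen, and C7 bears two hydrogens. The other is the selenenic acid `[OH:5][Se:8]c1ccc(Cl)cc1`, whose new bond is H7-O5: Se8 now bears the ring and O5, and O5 bears the former H7.

The geometries come from B3LYP-D3(BJ)/def2-SVP; the barriers, electronic energies in the gas phase, count from the reactant at its lowest located minimum. Between M06-2X/def2-TZVP and ωB97M-V/def2-TZVP this step's barrier moves by +0.7 kcal/mol: from 25.1 kcal/mol to 25.8 kcal/mol. That move has a median of +0.8 kcal/mol in its class (62 steps computed alike) and runs from +0.4 kcal/mol to +1.1 kcal/mol in eight of ten: this step lies inside that span. For a next step of this class computed alike: add the class's median to the barrier at M06-2X/def2-TZVP and allow for 0.4 kcal/mol: in eight of ten or more of these steps the sum lay that near the barrier at ωB97M-V/def2-TZVP. For this step the sum is 25.9 kcal/mol and the barrier at ωB97M-V/def2-TZVP 25.8 kcal/mol: 0.1 kcal/mol apart, within the allowance; without the median added the miss is 0.7 kcal/mol; this step is itself among the 62 steps counted.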